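`O=[C:2]=[CH:1]Br.C[CH:8]=[O:4]>>C[C@@H:8]1[C@@H:1](Br)[C:2](=O)[O:4]1`

`O=[C:2]=[CH:1]F.C[CH:8]=[O:4]>>C[C@@H:8]1[C@@H:1](F)[C:2](=O)[O:4]1`

As drawn, from left to right, either reaction is a [2+2] cycloaddition of a ketene with a carbonyl compound to a beta-lactone.

The single change between the two structures is the halogen on C1: the bromo member carries bromine there, and the fluoro member carries fluorine. In each member the ketene has a hydrogen and that halogen on C1, C1 is doubly bonded to C2, and C2 is doubly bonded to its oxygen. The partner in both members is acetaldehyde, whose C8 bears a methyl group and a hydrogen and is doubly bonded to O4. In both reactions the new bonds are C1-C8 and C2-O4, and no bond is drawn as breaking. C1-C2 drops to a single bond, and C8-O4 drops to a single bond. The halogen therefore sits directly on a reacting atom, the ketene end of the new C1-C8 bond. Each product is a beta-lactone, with a four-membered ring of C1, C2, O4 and C8. In that ring, C2 is the carbonyl carbon, C8 bears the methyl group, and C1 keeps its halogen.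

Either member's barrier starts from the separated molecules; gaps of 1.0 kcal/mol or less are left uncalled; both kinds of energy are computed on one set of geometries, optimised at B3LYP-D3(BJ)/def2-SVP, with the harmonic frequencies from there; all barriers here come from one level, B3LYP-D3(BJ)/def2-SVP, in the gas phase; a free energy here means 298.15 K and an ideal gas at 1 atm for every molecule; the free energy, unlike the electronic energy, counts that two separate molecules give up free motion to reach one saddle point.

In electronic energy one finds a barrier of 13.8 kcal/mol for the bromo member and of 7.6 kcal/mol for the fluoro member; the fluoro member's is the lower by 6.2 kcal/mol.

In free energy the barrier is 27.6 kcal/mol for the bromo member and 21.2 kcal/mol for the fluoro member; the fluoro member's is the lower by 6.4 kcal/mol.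

The bromo member's barrier moves by +13.8 kcal/mol from electronic energy to free energy, the fluoro member's by +13.6 kcal/mol; the gap between the two, counted as the fluoro member's barrier less the bromo member's, changes from -6.2 kcal/mol to -6.4 kcal/mol, by 0.2 kcal/mol.

Among 461 counted pairs that 357 reactions of the class form, a single barrier moves by a median of 14.1 kcal/mol, the gap of a pair by a median of 0.3 kcal/mol, signs left aside; eight of ten gaps stay within 0.8 kcal/mol; where the gap is called in electronic energy, in 338 pairs, the order holds in free energy in 325, turns in none and is too close to call in 13; this pair is among those counted.

If a further pair of this class is in question, carry the gap over from electronic energy to free energy unchanged and allow 0.8 kcal/mol, which covers eight cases of ten; a single barrier is another matter: its median move, 14.1 kcal/mol, is at least twice the gap's, 0.3 kcal/mol; these numbers are on the change of the kind of energy alone, not on how true the harmonic treatment is.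

This pair's own move of the gap, 0.2 kcal/mol, lies within the 0.8 kcal/mol that covers eight cases of ten; the pair's order holds: the fluoro member has the lower barrier in electronic energy and in free energy.

How often such an estimate holds was counted on some computed cases of the class; for further cases it may hold less often.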